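Begin at the reactant end of the path, before any bond has started to change. What do you have in front of you? Here is the reaction as drawn, with labels on the reacting atoms: `CCOC(=O)[C@@:7]1(C(F)(F)F)[CH2:4][C:6](=O)[O:1]1>>CCOC(=O)[C:7](C(F)(F)F)=[CH2:4].O=[C:6]=[O:1]`.

The step drawn here, read from left to right, is a loss of carbon dioxide from a beta-lactone ([2+2] cycloreversion to an alkene).

Look at the left-hand side. The reactant, `CCOC(=O)[C@@:7]1(C(F)(F)F)[CH2:4][C:6](=O)[O:1]1`, holds a four-membered ring of three carbons and one oxygen. Walk round that ring and you meet O1, C6, C4 and C7, and from C7 you come back to O1. What is C6? It is the carbonyl carbon: it carries a double-bonded oxygen outside the ring, and it is bonded to O1 inside the ring. C4 is a methylene carbon with two hydrogens, and it stands between C6 and C7. What sits on C7? Two groups: a trifluoromethyl group and an ethyl ester group, whose carbonyl carbon is bonded directly to C7. Add O1 and C4, and you count four different neighbours on C7, so C7 is a stereocentre as drawn.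

Now the right-hand side. You find two molecules, `[CH2:4]=[C:7](C(=O)OCC)C(F)(F)F` and `O=[C:6]=[O:1]`. Which atoms went where? The alkene carries C7 and C4: C7 keeps its trifluoromethyl group and its ethyl ester group, and C4 is now a methylene end. The carbon dioxide carries C6, O1 and the carbonyl oxygen that stood on C6. Check the atoms: the four of the ring and that carbonyl oxygen are all there on the right.

Which bonds have to change to get from one side to the other? Two bonds of the ring break: C4-C6 and C7-O1. These two stand opposite each other in the ring and share no atom. The other two ring bonds stay in place: C4-C7 rises to a double bond, and O1-C6 rises to a double bond. So the ring comes apart into two pairs of atoms, C4 with C7 and C6 with O1. Every bond that gains order already stood in the ring on the left.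

At B3LYP-D3(BJ)/def2-SVP in the gas phase: electronic energies, counted from the minimum at the reactant end of the path; a bond's progress is the share made of its change in Wiberg bond order between the path's two ends.

41.2 kcal/mol up to the saddle point, -20.2 kcal/mol from end to end of the path.

At the saddle point C4-C6 measures 1.82 Å (bond order 0.51) and C7-O1 measures 2.08 Å (bond order 0.23).

At the saddle point the two breaking bonds have come 60% of their way on the mean; its class, 142 steps computed alike, has a median of 59%, with eight of ten from 57% to 60%: this step lies at the upper edge of that span, within a point of its end.

Of these steps the half with a reaction energy of -14.7 kcal/mol or under has its saddle points at a median of 59%, the other half at 59%: within a point of each other: in this class the two halves do not part; this step is of the more downhill half.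

Taken class by class, 87 classes computed alike: the classes' saddle points lie at a median of 27% in the third with the most downhill median reaction energies (-107.9 kcal/mol to -31.5 kcal/mol), 39% in the middle third, 51% in the third at the uphill end (-9.5 kcal/mol to +39.7 kcal/mol); this step's class, at -14.7 kcal/mol, belongs to the middle third; for related steps textbooks know this direction, the more downhill the earlier the saddle point, as the Hammond postulate.

In 0 of every 100 steps of this step's class the bond that stands in C4-C6's place is further along at the saddle point than the one in C7-O1's, in 98 the other way round; in 2 the two are level or no call can be made; in this step C7-O1 is the further along.

Eight of ten or more of the steps of this step's class keep within 2 points of its median; allow for as much on a next step of the class.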